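`CO[B:1](OC)[C@@H:3]1[CH:2]=[CH:9][CH:6]=[C:4]1CC#N>>CO[B:1](OC)[C:4]1(CC#N)[CH:3]=[CH:2][CH:9]=[CH:6]1`

`CO[B:1](OC)[C@H:3]1[CH:2]=[CH:9][CH:6]=[C:4]1c1ccncc1>>CO[B:1](OC)[C:4]1(c2ccncc2)[CH:3]=[CH:2][CH:9]=[CH:6]1`

One class holds both reactions shown: taken from left to right as drawn, either one is a [1,5]-sigmatropic shift of a boryl group around a cyclopentadiene ring.

The single change between the two structures is the group on C4: a cyanomethyl group in the cyanomethyl member, a 4-pyridyl group in the 4-pyridyl member. On the left-hand side of each reaction stands a five-membered carbon ring, running C3, C2, C9, C6, C4 and back to C3. Its double bonds are C9-C2 and C4-C6. C3 carries a hydrogen and the boron atom B1, which bears two methoxy groups. On the right-hand side stands an isomer with B1 on C4, and C3 now has hydrogen as its one substituent.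

For both members, B1-C4 forms and B1-C3 breaks. In the ring, C3-C2 rises to a double bond, and C6-C9 rises to a double bond. C4-C6 drops to a single bond, and C9-C2 drops to a single bond.

The varied group stands on C4 on both sides, directly on an atom whose bonds change. On the left-hand side, that atom is the ring neighbour of the boron-bearing C3; on the right-hand side, the group and B1 share C4. In the cyanomethyl member, a methylene carbon joins C4 and carries the cyano group. In the 4-pyridyl member, C4 is joined to the pyridine ring carbon across from the nitrogen.

The four numbers rest on the structures optimised at B3LYP-D3(BJ)/def2-SVP, on which the harmonic frequencies are computed at the same level; for both members the reaction energy is taken between the reactant and the product, each at its lowest located minimum, right-hand side less left-hand side; reaction energies are ranked with their signs, the more negative being the lower, and not ranked at 1.0 kcal/mol or less apart; the four reaction energies are computed at B3LYP-D3(BJ)/def2-SVP for the gas phase; the zero-point-corrected energy of a molecule is its electronic energy together with what its harmonic vibrations hold at absolute zero.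

The cyanomethyl member has a reaction energy of 4.2 kcal/mol in electronic energy, the 4-pyridyl member one of 11.2 kcal/mol; the difference comes to 7.0 kcal/mol, and the lower value belongs to the cyanomethyl member.

For the reaction energy in the zero-point-corrected energy the calculation returns 4.3 kcal/mol for the cyanomethyl member and 10.8 kcal/mol for the 4-pyridyl member; the cyanomethyl member's reaction energy is the lower of the two, by 6.5 kcal/mol.

Run the 4-pyridyl member's reaction forwards and the cyanomethyl member's backwards, on paper: the energy of that exchange is the 4-pyridyl member's reaction energy less the cyanomethyl member's.

The shifts from electronic energy to the zero-point-corrected energy are +0.1 kcal/mol (the cyanomethyl member) and -0.4 kcal/mol (the 4-pyridyl member); that takes the difference from +7.0 kcal/mol to +6.5 kcal/mol: a change of 0.5 kcal/mol.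

In this class, where 65 pairs of 50 reactions are counted, a pair's difference changes by a median of 0.1 kcal/mol, against 0.1 kcal/mol for a reaction energy alone, both as sizes; in eight pairs out of ten the change is 0.3 kcal/mol or less; a lower member is named in electronic energy in 47 pairs; in the zero-point-corrected energy that member stays lower in 47, gives way in none, and the call is too close in none; this pair was itself counted.

For one more pair from the class, the difference in electronic energy serves as the estimate in the zero-point-corrected energy, to within 0.3 kcal/mol eight times out of ten; in 47 of the 47 ranked pairs the lower member stays the same; in this class one reaction energy alone shifts no more than a difference changes: 0.1 kcal/mol against 0.1 kcal/mol in the median; the counts compare one setting with the other and give no verdict on the harmonic treatment.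

This pair: a change of 0.5 kcal/mol in the difference, outside the 0.3 kcal/mol that covers eight pairs in ten; and the cyanomethyl member keeps the lower reaction energy from electronic energy to the zero-point-corrected energy.

How often such an estimate holds was counted on some computed cases of the class; for further cases it may hold less often.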